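`C[N:7]=[N+:9]=[N-:2].Fc1cc(F)cc([C:6]#[CH:3])c1>>C[n:7]1[n:9][n:2][c:6](-c2cc(F)cc(F)c2)[cH:3]1`

`C[N:7]=[N+:9]=[N-:2].c1coc([C:6]#[CH:3])n1>>C[n:7]1[n:9][n:2][c:6](-c2ncco2)[cH:3]1`

The two reactions shown share their class: either one, taken from left to right as drawn, is a 1,3-dipolar cycloaddition of an azide to an alkyne.

In both the 3,5-difluorophenyl member and the oxazol-2-yl member, the left-hand side holds the same azide, with its methyl group on N7 and its nitrogen chain running N7, N9, N2. Beside it stands a terminal alkyne, in which C3 bears the hydrogen and C6 bears a ring. The right-hand side of each reaction is one molecule, a triazole whose five-membered ring is made up of N7, N9, N2, C6 and C3. It has two bonds that the left-hand side has not: N7-C3 and N2-C6. No pair of atoms is parted. What is gone is the triple bond at C3-C6 and the cumulated double bonds at N7-N9 and N9-N2, and all three atom pairs stay joined within the ring. The one group that is changed is the ring on C6: a 3,5-difluorophenyl group in the 3,5-difluorophenyl member, an oxazol-2-yl group in the oxazol-2-yl member. On the left-hand side it sits on C6 as an alkyne carbon; on the right-hand side it sits on C6 as a ring atom between N2 and C3. It therefore stands directly on an atom whose bonds change. The fluorine atoms stand further off, meta to the attachment carbon, whereas in the oxazol-2-yl group that carbon lies between the ring oxygen and the ring nitrogen.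

Both reaction energies are defined alike: the difference between the separate, relaxed molecules of the two sides, with the left-hand side subtracted; two reaction energies within 1.0 kcal/mol of each other are too close to call; otherwise the more negative one is named as the lower; the structures of reactants and products were optimised once, at B3LYP-D3(BJ)/def2-SVP, and both levels use them; the four reaction energies are electronic energies, computed for the gas phase.

The reaction energies at B3LYP-D3(BJ)/def2-SVP are -76.9 kcal/mol (the 3,5-difluorophenyl member) and -78.3 kcal/mol (the oxazol-2-yl member): the oxazol-2-yl member is lower in reaction energy by 1.4 kcal/mol.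

Taken at ωB97M-V/def2-TZVP, the reaction energy is -77.0 kcal/mol in the 3,5-difluorophenyl member's case and -79.3 kcal/mol in the oxazol-2-yl member's; the two differ by 2.3 kcal/mol, with the oxazol-2-yl member the lower.

The difference, the oxazol-2-yl member's reaction energy less the 3,5-difluorophenyl member's, is itself a reaction energy: that of a formal exchange, the oxazol-2-yl member's reaction run forwards and the 3,5-difluorophenyl member's run backwards.

As the level changes, the 3,5-difluorophenyl member's reaction energy shifts by -0.1 kcal/mol, the oxazol-2-yl member's by -1.0 kcal/mol; with its sign, the difference is -1.4 kcal/mol before and -2.3 kcal/mol after the change, 0.9 kcal/mol apart.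

In this class, where 420 pairs of 327 reactions are counted, a pair's difference changes by a median of 0.4 kcal/mol, against 0.6 kcal/mol for a reaction energy alone, both as sizes; in eight pairs out of ten the change is 0.8 kcal/mol or less; a lower member is named at B3LYP-D3(BJ)/def2-SVP in 264 pairs; at ωB97M-V/def2-TZVP that member stays lower in 237, gives way in none, and the call is too close in 27; this pair is part of that count.

On a further pair from this class, the difference at ωB97M-V/def2-TZVP can be put equal to the one at B3LYP-D3(BJ)/def2-SVP, a rule that is off by 0.8 kcal/mol or less eight times out of ten; of the 264 ranked pairs the ranking survives in 237; single reaction energies are shifted more, but less than twice as much: 0.6 kcal/mol against 0.4 kcal/mol in the median; the 0.8 kcal/mol reflects how the differences scatter, not how accurate either level is.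

In this pair the difference changes by 0.9 kcal/mol, outside the rule's 0.8 kcal/mol; the oxazol-2-yl member stays the lower member, at B3LYP-D3(BJ)/def2-SVP and at ωB97M-V/def2-TZVP.

How often such an estimate holds was counted on some computed cases of the class; for further cases it may hold less often.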